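`C/[C:2](C1CC1)=[S+:4]\[O-:1].N#C[C:8]#[C:7]C#N>>C[C@:2]1(C2CC2)[S:4][O:1][C:7](C#N)=[C:8]1C#N`

`C/[C:2](CC#N)=[S+:4]\[O-:1].N#C[C:8]#[C:7]C#N>>C[C@:2]1(CC#N)[S:4][O:1][C:7](C#N)=[C:8]1C#N`

Read from left to right, both reactions drawn here are of one class: each is a 1,3-dipolar cycloaddition of a sulfine (a thiocarbonyl oxide) to an alkyne.

The cyclopropyl member and the cyanomethyl member share the alkyne: C7 and C8 are joined by a triple bond, and each carries a cyano group. They also share the reacting end of the sulfine, where C2 is double-bonded to S4, S4 carries a formal positive charge, and O1 on S4 carries a formal negative charge. C2 bears a methyl group in each. In both reactions two bonds form, C2-C8 and O1-C7, and no bond is drawn as breaking outright. C2-S4 drops to a single bond, and C7-C8 goes from a triple bond to a double bond. The one group that is changed sits directly on C2, an atom that gains a bond: the cyclopropyl member has a three-membered carbon ring joined to C2 through one of its corners, and the cyanomethyl member has a methylene carbon carrying a cyano group. Each product is a five-membered ring running C2, S4, O1, C7, C8, with neutral sulfur and oxygen. Both cyano groups of the alkyne stay on the C7-C8 double bond, and C2 is now a saturated ring carbon holding the methyl group and the changed group.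

Electronic energy and the level B3LYP-D3(BJ)/def2-SVP apply to every barrier here; a barrier means, for both members, the height above the separated molecules; at 1.0 kcal/mol or less a gap counts as too close to call; the energies in both media rest on the geometries optimised in the gas phase.

In the gas phase the calculation gives 6.1 kcal/mol for the cyclopropyl member and 10.3 kcal/mol for the cyanomethyl member, a gap of 4.2 kcal/mol with the cyclopropyl member as the lower.

The cyclopropyl member's barrier stands at 5.5 kcal/mol and the cyanomethyl member's at 10.5 kcal/mol in a conductor-like polarizable continuum model of toluene: the cyclopropyl member has the lower barrier, by 5.0 kcal/mol.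

From the gas phase to the conductor-like model of toluene the cyclopropyl member's barrier moves by -0.6 kcal/mol and the cyanomethyl member's by +0.2 kcal/mol; the gap, the cyanomethyl member's barrier less the cyclopropyl member's, goes from +4.2 kcal/mol to +5.0 kcal/mol: a move of 0.8 kcal/mol.

Taking the counted pairs of the class together, 562 pairs of 457 reactions, the sizes of the moves have these medians: 1.6 kcal/mol for a barrier, 0.2 kcal/mol for a gap; for eight of ten gaps the move is 0.5 kcal/mol or less; among the 276 pairs with a called gap in the gas phase the order is the same in the conductor-like model of toluene for 243, the other way round for none and too close to call for 33; the count takes in this pair too.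

As for a further pair of this class, the gap in the gas phase stands for the gap in the conductor-like model of toluene, give or take 0.5 kcal/mol in eight cases of ten; against a gap's 0.2 kcal/mol, a barrier's own median move is 1.6 kcal/mol: twice as much or more; what is counted is what the change of medium does to a pair's gap, not the error of the continuum model.

Here the gap moves by 0.8 kcal/mol, which is beyond the allowance of 0.5 kcal/mol; the cyclopropyl member has the lower barrier in the gas phase and in the conductor-like model of toluene alike: the order holds.

How often such an estimate holds was counted on some computed cases of the class; for further cases it may hold less often.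

Oxidised sulfur needs a larger basis than def2-SVP. With the geometries unchanged, a better level, ωB97M-V/def2-TZVP, gives gas-phase barriers of 15.0 kcal/mol for the cyclopropyl member and 19.3 kcal/mol for the cyanomethyl member.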